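`CCC(=O)[C:9]1=[CH:1][CH2:10][S:6](=O)(=O)[CH2:7][CH:3]=[C:8]1C`

S6 carries two oxygen atoms and stands between the methylene carbons C10 and C7 in the seven-membered ring of the reactant. C1 and C3 each carry one hydrogen and each begin a ring double bond, C1 to C9 and C3 to C8. C9 bears the propanoyl group, C8 bears the methyl group, and a single bond joins C9 to C8. The reaction as drawn is `CCC(=O)[C:9]1=[CH:1][CH2:10][S:6](=O)(=O)[CH2:7][CH:3]=[C:8]1C>>CCC(=O)/[C:9]([CH:1]=[CH2:10])=[C:8](\C)[CH:3]=[CH2:7].O=[S:6]=O`.

The step drawn here, read from left to right, is a cheletropic loss of sulfur dioxide from a 2,7-dihydrothiepine 1,1-dioxide to a hexa-1,3,5-triene whose middle double bond is cis along the chain. In the triene that forms, the chain runs cis through the middle double bond, so the two other groups on that bond, one of them a methyl group, stand cis to each other; whether the bond is labelled E or Z depends only on the priority ranks of its groups.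

Which bonds are lost? C10-S6 and C7-S6 break, and S6 leaves with both its oxygen atoms as `O=S=O`.

What is new in the carbon chain? C10-C1 rises to a double bond, and C3-C7 rises to a double bond. C9-C8 rises to a double bond, and C1-C9 and C8-C3 each drop to a single bond. In the open chain `[CH2:7]=[CH:3]/[C:8](C)=[C:9](\[CH:1]=[CH2:10])C(=O)CC`, C1 and C10 now form a vinyl group on C9, and C3 and C7 form a vinyl group on C8.

Electronic energies in the gas phase, barriers from the reactant at its lowest located minimum; both levels on geometries from B3LYP-D3(BJ)/def2-SVP.

This step's barrier reads 23.2 kcal/mol at B3LYP/def2-SVP and 24.3 kcal/mol at B3LYP-D3(BJ)/def2-SVP, a move by +1.1 kcal/mol. Among the 137 steps of its class computed alike the median move is +1.6 kcal/mol; between +0.9 kcal/mol and +1.8 kcal/mol lie eight of ten: this step lies inside that span. For a next step of this class computed alike, add the class's median to its barrier at B3LYP/def2-SVP and allow 0.7 kcal/mol either way for the barrier at B3LYP-D3(BJ)/def2-SVP: in the class itself that held for eight of ten or more of the steps. This step's own barriers, 23.2 kcal/mol at B3LYP/def2-SVP and 24.3 kcal/mol at B3LYP-D3(BJ)/def2-SVP, differ by 1.1 kcal/mol; the sum with the median, 24.8 kcal/mol, is 0.5 kcal/mol off, within the allowance. This step is itself among the 137 steps counted. With the geometries unchanged, a better level, ωB97M-V/def2-TZVP, gives this step a barrier of 41.4 kcal/mol.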